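`C[C:3](=O)[OH:6].CC1C[CH:2]1C`

Look at the bonds to be made and broken among C2, C3, O6 and H2 in `C[C:3](=O)[OH:6].CC1C[CH:2]1C>>CC1C[C:2]1(C)[C:3](C)=O.[OH2:6]`. Sorted by what happens to the bonds, this step stands with steps that start from two molecules, from a public data set, recomputed alike, in which likewise a carbon-carbon bond forms, a hydrogen-oxygen bond forms, a carbon-hydrogen bond breaks and a carbon-oxygen bond breaks. In the steps of one class the same bonds change and the same ones share an atom; the members have at most 10 non-hydrogen atoms. What are the two molecules? On the left you have acetic acid, `C[C:3](=O)[OH:6]`, and a dimethylcyclopropane, `CC1C[CH:2]1C`. In the acid, C3 is the carboxyl carbon: it bears a methyl group, a carbonyl oxygen and the hydroxyl oxygen O6. In the hydrocarbon, you count three ring carbons. C2 is one of them: besides its two ring neighbours, it bears a methyl group and H2. The second methyl group stands on a neighbouring ring carbon, and the third ring carbon is a methylene. What has to happen at C2? C2-H2 breaks and C2-C3 forms. And at O6? C3-O6 breaks and H2-O6 forms. Where do these four atoms meet? At the saddle point the reacting atoms form a ring of four atoms: C2, C3, O6 and H2. What do you get? A ketone, `C[C:3](=O)[C:2]1(C)CC1C`, in which C2 now bears the acetyl group through C3 in place of H2, and water, `[OH2:6]`, in which O6 now bears the former H2. Gas phase, electronic energies, barriers from the separated molecules; the geometries come from B3LYP-D3(BJ)/def2-SVP. +4.7 kcal/mol: by so much this step's barrier moves from B3LYP-D3(BJ)/def2-SVP, 70.0 kcal/mol, to ωB97M-V/def2-TZVP, 74.7 kcal/mol. For that change the class's median is +6.3 kcal/mol over 72 steps computed alike; eight of ten lie between +4.5 kcal/mol and +8.4 kcal/mol; this step lies inside that span. For a next step of this class computed alike, add the class's median to its barrier at B3LYP-D3(BJ)/def2-SVP and allow 2.1 kcal/mol either way for the barrier at ωB97M-V/def2-TZVP: of the steps counted, eight of ten or more bear that out. For this step the sum of 70.0 kcal/mol and the median is 76.3 kcal/mol; the barrier at ωB97M-V/def2-TZVP is 74.7 kcal/mol, 1.6 kcal/mol away, within the allowance; without the median the distance is 4.7 kcal/mol. The 72 steps counted include this step.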